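`C[N-:4][N+:7]#[C:6]C(F)(F)F.C[C:5](C)=[CH2:8]`

The bonds to be made are C6-C8 and N4-C5, and the bonds to be reduced in order are C6-N7 and C8-C5, in this reaction: `C[N-:4][N+:7]#[C:6]C(F)(F)F.C[C:5](C)=[CH2:8]>>C[N:4]1[N:7]=[C:6](C(F)(F)F)[CH2:8][C:5]1(C)C`. No pair of atoms is parted outright. The step drawn here, read from left to right, is a 1,3-dipolar cycloaddition of a nitrile imine to an alkene.

In the nitrile imine, N4 carries a methyl group and a formal negative charge and is singly bonded to N7. N7 carries the formal positive charge and is joined to C6 by a triple bond. C6 bears a trifluoromethyl group. None of N4, N7 and C6 carries a hydrogen. The alkene has one carbon-carbon double bond, C8-C5: C5 bears two methyl groups, and C8 is a methylene end with two hydrogens.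

The new bonds join the two molecules at both of their reacting ends: C6 bonds to the methylene end C8, and N4 bonds to C5, the carbon with the two methyl groups. Read off the drawings, C6-N7 drops to a double bond, C8-C5 drops to a single bond, and N4-N7 is drawn single on both sides. No hydrogen changes place, and every methyl group and the trifluoromethyl group stay on the atoms that held them.

The product is neutral, with a new ring through N4, N7, C6, C8 and C5. N4 now bears its methyl group and bonds to N7 and C5; N7 bears no substituent; C6 bears the trifluoromethyl group and bonds to C8; C8 is a ring methylene; C5 is a ring carbon with two methyl groups.

B3LYP-D3(BJ)/def2-SVP, gas phase, for energies, geometries and harmonic frequencies alike; in this class two molecules meet at the saddle point, and both barriers count from the separated molecules. Added here is the change in zero-point energy, the energy that a molecule's vibrations keep even at absolute zero. 2.1 kcal/mol in electronic energy, 2.6 kcal/mol with zero-point energy: a correction of +0.5 kcal/mol. 176 reactions of the class are counted: their median correction is +1.4 kcal/mol, and four of five run from +0.8 kcal/mol to +1.6 kcal/mol. A margin of 0.6 kcal/mol around the electronic barrier plus 1.4 kcal/mol took in at least four in five of these reactions: keep it for a further reaction. For this reaction the sum is 3.5 kcal/mol, the computed barrier 2.6 kcal/mol: a gap of 0.9 kcal/mol, outside the margin.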